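I make these compounds more than I compute them, so I start with the drawing. In `C[N@@H+:9](C1CCC1)[BH3-:8]` the nitrogen N9 carries a methyl group, a cyclobutyl ring, the hydrogen H9 and the boron B8, and it bears the formal plus charge. B8 bears the formal minus charge and carries three hydrogens, one of them named H8. The partner is `C[CH:4]=[O:6]`, where the carbonyl carbon C4 has a methyl group and one hydrogen on it, and O6 stands at the other end of the double bond. As drawn, the whole change is `C[N@@H+:9](C1CCC1)[BH3-:8].C[CH:4]=[O:6]>>C[N:9](C1CCC1)[BH2:8].C[CH2:4][OH:6]`.

As drawn, from left to right, this step is a transfer of two hydrogens from an amine borane to a carbonyl group.

Go through the drawing atom by atom. H9 leaves N9 and lands on O6, and H8 leaves B8 and lands on C4. So H9-O6 and H8-C4 form, while H9-N9 and B8-H8 break, and C4-O6 drops to a single bond. Both formal charges are gone in `[BH2:8][N:9](C)C1CCC1`, and `C[CH2:4][OH:6]` carries the former H8 on C4 and the former H9 on O6.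

Now for the numbers. Energies are given in electronic energy at B3LYP-D3(BJ)/def2-SVP in the gas phase and a barrier is counted from the complex of the two partners, unless something else is named. Bond orders are Wiberg bond orders in the IAO basis.

Take H9 and H8, with their four bonds to O6, N9, C4 and B8: once 2% of the stretch of the path in which the bonds change lies behind, the electronic energy at B3LYP-D3(BJ)/def2-SVP in the gas phase has come to 6.0 kcal/mol above the complex of the two partners; H9-O6 measures 1.66 Å (bond order 0.10), H8-C4 measures 2.07 Å (0.06), H9-N9 measures 1.03 Å (0.78), B8-H8 measures 1.24 Å (0.90).

Where along this stretch does the transition state lie? The transition state lies at 46% of the stretch of the path in which the bonds change.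

How high is that point? The climb to it is a barrier that comes to 12.9 kcal/mol in electronic energy above the complex of the two partners at B3LYP-D3(BJ)/def2-SVP in the gas phase. Beside that stands a barrier that comes to 16.7 kcal/mol in electronic energy above the complex of the two partners at ωB97M-V/def2-TZVP//B3LYP-D3(BJ)/def2-SVP in the gas phase.

Is the transition state early, central or late? Early or late is judged here by the bond orders: on average the four forming and breaking bonds have come 40% of their way at the transition state (early under 40%, late over 60%), which makes it central; the place on the way, in per cent of the stretch, is a second measure.

Do the two bonds at H9 change in one go or one after the other? Along the path H9-O6 and H9-N9 change together. H9-O6 reaches half of its change at 51% of the stretch of the path in which the bonds change, and H9-N9 reaches half of its change at 52% of that stretch.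

What about the two bonds at H8 at the transition state? At the transition state, B8-H8 and H8-C4 are about equally far along.

And how do the bonds at H8 stand against those at H9 there? H8-C4 is further along than H9-O6 at the transition state, and at the transition state, B8-H8 is further along than H9-N9.

The path runs in one stage.

Now look again at H9 between N9 and O6, and at H8 between B8 and C4: once 74% of the stretch of the path in which the bonds change lies behind, the electronic energy at B3LYP-D3(BJ)/def2-SVP in the gas phase has come to 0.8 kcal/mol below the complex of the two partners; H9-O6 measures 0.99 Å (bond order 0.75), H8-C4 measures 1.12 Å (0.81), H9-N9 measures 1.67 Å (0.12), B8-H8 measures 1.71 Å (0.13).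

The path goes on beyond the point at 74% of that stretch: the energy there is still 12.0 kcal/mol above the minimum at the product end of the path. The step as a whole has a reaction energy that comes to -12.8 kcal/mol in electronic energy between the minima at the two ends of the path at B3LYP-D3(BJ)/def2-SVP in the gas phase.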